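How does this open chain turn into a ring, and what does the calculation say about the way there?

Let us begin at the reactant end of the path, with the open chain `[CH2:9]=[C:5]([CH-:6][N+:8]#[C:3]C)OC(=O)OC`, and read it atom by atom. C3 carries a methyl group and is joined by a triple bond to N8, which bears a formal positive charge. N8 is joined to C6, a carbon with one hydrogen and a formal negative charge. C6 is joined to C5, and C5 holds two further partners: an oxygen of the methyl carbonate group and, by a double bond, the methylene end C9. So the chain runs C3, N8, C6, C5, C9, and its two ends are C3 and C9.

The whole change, with the same labels, is `COC(=O)O[C:5](=[CH2:9])[CH-:6][N+:8]#[C:3]C>>COC(=O)O[C:5]1=[CH:6][N:8]=[C:3](C)[CH2:9]1`. As drawn, from left to right, this step is a 1,5-electrocyclisation of a C-vinyl nitrile ylide.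

On the right of that drawing the two ends of the chain are joined: C3-C9 forms, and it is the one new bond. The product `COC(=O)O[C:5]1=[CH:6][N:8]=[C:3](C)[CH2:9]1` holds a five-membered ring and carries no formal charges. C5-C9 drops to a single bond, C6-C5 rises to a double bond, and C3-N8 is drawn double where it was drawn triple. The methyl group stays on C3 and the methyl carbonate group stays on C5.

The drawing gives the bonds; the energies and the place of the transition state come from the calculation. Energies are given in electronic energy at B3LYP-D3(BJ)/def2-SVP in the gas phase, unless something else is named, and a barrier is counted from the minimum at the reactant end of the path. The bond orders are of Wiberg's kind, in the IAO basis and the charges are IAO charges.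

Watch C3-C9, the bond that forms. At 3% of the stretch of the path in which the bonds change the electronic energy at B3LYP-D3(BJ)/def2-SVP in the gas phase is 9.6 kcal/mol above the minimum at the reactant end of the path, with C3-C9 at 2.78 Å (bond order 0.14). The path has a single stage.

Where does the transition state lie? The transition state comes at 32% of the stretch of the path in which the bonds change.

How far has the bond change come there? Judged by how far the bond change has come at the transition state, 25% (under 40% early, over 60% late), the transition state is early; the per cent of the stretch says where it lies on the way, which is another measure.

How high is the climb to it? The calculation gives a barrier of 13.1 kcal/mol in electronic energy above the minimum at the reactant end of the path at B3LYP-D3(BJ)/def2-SVP in the gas phase. Beside it stands a barrier of 10.0 kcal/mol in electronic energy above the minimum at the reactant end of the path at ωB97M-V/def2-TZVP//B3LYP-D3(BJ)/def2-SVP in the gas phase.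

At what point of the stretch has C3-C9 come midway in its change? C3-C9 is half changed at 51% of the stretch of the path in which the bonds change.

Turn once more to C3-C9. At 97% of the stretch of the path in which the bonds change the electronic energy at B3LYP-D3(BJ)/def2-SVP in the gas phase is 25.0 kcal/mol below the minimum at the reactant end of the path, with C3-C9 at 1.68 Å (bond order 0.94). At 97% of that stretch the path is not yet at its end: the energy there lies 15.9 kcal/mol above the minimum at the product end of the path. The step has a reaction energy in electronic energy between the minima at the two ends of the path at B3LYP-D3(BJ)/def2-SVP in the gas phase that comes to -40.9 kcal/mol. On the same geometries the more reliable ωB97M-V/def2-TZVP gives this step a reaction energy of -49.5 kcal/mol.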